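The forecaster thought at once of a cycloaddition in which a four-carbon unit adds across a double bond. The drawn structures show what must happen. Written with its labels, the step is `F[C:4]([CH:7]=[CH2:1])=[CH2:8].COC(=O)[C:9](SC)=[CH2:3]>>COC(=O)[C@@:9]1(SC)[CH2:1][CH:7]=[C:4](F)[CH2:8][CH2:3]1`. Two bonds form, C1-C9 and C8-C3, and the product holds a six-membered carbon ring. In the drawings C7-C4 rises to a double bond. C1-C7 drops to a single bond, C4-C8 drops to a single bond, and C9-C3 drops to a single bond. C4 bears the fluorine. C9 bears both the ester group and the methylthio group, whereas C3 is a plain methylene end.

The forecaster reasoned that the ester group on C9 should make the double bond of that molecule ready to take up electrons from the fluorinated one. It thought that the methylthio group would give some electron density back and would weaken this effect. The fluorine on C4 was expected to tune its molecule without directing the addition strongly. The forecaster argued that C9, with two substituents, should bond with more difficulty than the unsubstituted C3. The two new bonds should therefore differ clearly at the saddle point. C1-C9 was expected to stay the longer of the two, and C8-C3 was expected to be considerably more developed. The forecaster assumed that the exo arrangement would cost somewhat more than a plain acrylate addition, and the guessed barrier was set on that reasoning. The forecaster pictured both new bonds as still long and the four-carbon unit as only partly reshaped, so the transition state should lie on the early side. The forecaster judged that such a position would be usual for an addition that releases energy.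

Names are needed for what comes next: partner A is `[CH2:1]=[CH:7][C:4](=[CH2:8])F`, which bears C1, C4, C7 and C8, and partner B is `[CH2:3]=[C:9](SC)C(=O)OC`, which bears C3 and C9. The saddle point is exo, with the ester carbonyl group s-cis to the C9-C3 double bond, and its reacting atoms form a ring of six atoms. In the calculation the path runs in one stage. The geometry comes before any energy. The optimised saddle point has C1-C9 at 2.92 Å at the transition state. For this contact, the forecast of 2.48 Å for C1-C9 was 0.44 Å too short. The other new bond is found as C8-C3 at 1.91 Å. The forecast of 2.12 Å for C8-C3 was 0.21 Å too long. The finished ring has C1-C9 at 1.54 Å at the product end of the path and C8-C3 at 1.53 Å.

Lengths alone leave open how far the electrons have rearranged. A convention comes in here: by bond order is meant the Wiberg bond order in the IAO basis, by charge the IAO charge, at B3LYP-D3(BJ)/def2-SVP. On this scale the bond order of C8-C3 at the transition state, 0.56, is larger than that of C1-C9, 0.14. The bonds of the old framework appear as C7-C4 with a bond order of 1.28 at the transition state, C1-C7 with a bond order of 1.65 and C4-C8 with a bond order of 1.35. The double bond of partner B is present as C9-C3 with a bond order of 1.36. Expressed as progress, C1-C9 stands at 14% of its change in bond order, and C8-C3 stands at 55% of its change in bond order. Over both bonds, the two forming bonds have made 35% of their change in bond order on average. As to the place of the saddle point on the path, the blind forecast that the transition state would be early holds: the transition state is early. The flow of charge between the molecules can be followed too: partner A has given up 0.06 e of charge at the transition state.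

The remaining question is how high the saddle point lies. For the energies, the level is ωB97M-V/def2-TZVP//B3LYP-D3(BJ)/def2-SVP in the gas phase and the energies are given in electronic energy, unless something else is named; a barrier is counted from the separated molecules. The step as a whole has a reaction energy of -47.0 kcal/mol in electronic energy between the separate, relaxed molecules of the two sides at ωB97M-V/def2-TZVP//B3LYP-D3(BJ)/def2-SVP in the gas phase. The cost of reaching the saddle point can be split into parts: the 17.0 kcal/mol of electronic energy to distort partner A, the 11.9 kcal/mol of electronic energy to distort partner B and the electronic interaction energy of -17.2 kcal/mol between them add up to the barrier of 11.7 kcal/mol in electronic energy above the separated molecules at B3LYP-D3(BJ)/def2-SVP in the gas phase. The surroundings were varied as well: going from the gas phase to the SMD (solvation model based on density) continuum model of acetonitrile at B3LYP-D3(BJ)/def2-SVP, in electronic energy, moves the barrier, counted from the separated molecules, by 0.5 kcal/mol, which counts as about the same. The functional matters for the height; one of the alternatives gives a barrier in electronic energy above the separated molecules at M06-2X/def2-TZVP//B3LYP-D3(BJ)/def2-SVP in the gas phase that comes to 20.6 kcal/mol. The reference calculation arrives at a barrier in electronic energy above the separated molecules at ωB97M-V/def2-TZVP//B3LYP-D3(BJ)/def2-SVP in the gas phase that comes to 22.1 kcal/mol. Against that value, the blind forecast of 19.5 kcal/mol for the barrier in electronic energy above the separated molecules at ωB97M-V/def2-TZVP//B3LYP-D3(BJ)/def2-SVP in the gas phase was 2.6 kcal/mol too low.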